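A: The step as drawn: `O=[C:9]1[CH:3]=[C:2](c2ccoc2)[C@H:8]1Cl>>O=[C:9]=[CH:3]/[C:2](c1ccoc1)=[CH:8]/Cl`. The reactant is a four-membered ring with a furan ring as its one carbon substituent. C9 carries the carbonyl oxygen, C8 carries the chlorine and one hydrogen, C2 carries the furan ring, and C3 carries one hydrogen.

B: What has to change in the bonding?

A: The ring bond C9-C8 breaks. C9-C3 rises to a double bond. C2-C8 rises to a double bond. C3-C2 drops to a single bond. The oxygen stays on C9 and the chlorine stays on C8.

A: As drawn, from left to right, this step is an electrocyclic ring opening of a cyclobutenone to a vinylketene.

B: How high is the barrier of this opening? Does its number move when the kind of energy changes? And from which point on the path do we count?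

A: One convention comes first: barriers are counted from the reactant at its lowest located minimum; unless something else is named they are given in electronic energy, in the gas phase, at ωB97M-V/def2-TZVP//B3LYP-D3(BJ)/def2-SVP. For this saddle point the calculation finds a barrier of 26.5 kcal/mol in electronic energy above the reactant at its lowest located minimum at ωB97M-V/def2-TZVP//B3LYP-D3(BJ)/def2-SVP in the gas phase.

B: That is the bare electronic energy. What comes next?

A: Zero-point energy comes next. It is the vibrational energy that a molecule retains even at absolute zero. With this term the ring opening has a barrier of 24.8 kcal/mol in electronic energy with zero-point energy above the reactant at its lowest located minimum at ωB97M-V/def2-TZVP//B3LYP-D3(BJ)/def2-SVP in the gas phase. Going from electronic energy to electronic energy with zero-point energy at B3LYP-D3(BJ)/def2-SVP in the gas phase lowers the barrier, counted from the reactant at its lowest located minimum, by 1.7 kcal/mol.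

B: And the enthalpy?

A: Here the same saddle point stands at a barrier of 24.8 kcal/mol in enthalpy above the reactant at its lowest located minimum at ωB97M-V/def2-TZVP//B3LYP-D3(BJ)/def2-SVP in the gas phase.

B: Now the free energy.

A: The opening carries a barrier of 24.8 kcal/mol in free energy (harmonic, 1 atm) above the reactant at its lowest located minimum at ωB97M-V/def2-TZVP//B3LYP-D3(BJ)/def2-SVP in the gas phase.

B: What happens with the treatment of the low modes?

A: That version yields a barrier of 24.8 kcal/mol in free energy (low modes after Grimme, 1 atm) above the reactant at its lowest located minimum at ωB97M-V/def2-TZVP//B3LYP-D3(BJ)/def2-SVP in the gas phase.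

B: And with the other standard state?

A: The harmonic treatment yields a barrier of 24.8 kcal/mol in free energy (harmonic, 1 M) above the reactant at its lowest located minimum at ωB97M-V/def2-TZVP//B3LYP-D3(BJ)/def2-SVP in the gas phase. The treatment of the low modes yields a barrier of 24.8 kcal/mol in free energy (low modes after Grimme, 1 M) above the reactant at its lowest located minimum at ωB97M-V/def2-TZVP//B3LYP-D3(BJ)/def2-SVP in the gas phase.

B: The path also has a minimum of its own at the reactant end. What does a count from that point give?

A: That count arrives at a barrier of 26.5 kcal/mol in electronic energy above the minimum at the reactant end of the path at ωB97M-V/def2-TZVP//B3LYP-D3(BJ)/def2-SVP in the gas phase.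

B: Where does the step lead, once C9-C8 is gone?

A: The opening has a reaction energy of 4.2 kcal/mol in electronic energy between the minima at the two ends of the path at ωB97M-V/def2-TZVP//B3LYP-D3(BJ)/def2-SVP in the gas phase. The calculation also shows a reaction energy of 2.9 kcal/mol in electronic energy between the minima at the two ends of the path at B3LYP-D3(BJ)/def2-SVP in the gas phase.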